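We start from the bonds that have to be made and broken, and for that we need the step on the board: `C[C:9]1=[C:6](c2ccccn2)[N:3](C)[C:7](=[O:1])[C:2]1=O>>C[C:9](/[C:6](c1ccccn1)=[N:3]/C)=[C:2]=O.[C-:7]#[O+:1]`. The ring as drawn has five atoms: N3, C6, C9, C2 and C7. C6 carries the pyridine ring, and N3 and C9 each carry a methyl group. Two bonds have to break, N3-C7 and C7-C2, and both of them end at C7. That frees C7 with its oxygen O1, and as drawn C7-O1 ends up as the triple bond of carbon monoxide. No new connection between atoms is made. What is made is bond order: N3-C6 rises to a double bond, C2-C9 rises to a double bond, and C9-C6 drops to a single bond. C2 keeps its oxygen and becomes the central carbon of the ketene.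

As drawn, from left to right, this step is a loss of carbon monoxide from a pyrrole-2,3-dione to an imidoylketene.

The saddle point and the minima on both sides are optimised at B3LYP-D3(BJ)/def2-SVP, and every other level is a single point on those geometries. So we have two questions for the board. How high is the saddle point that opens this ring? And how far does that number differ from level to level? For the energies, unless something else is named, an energy here is an electronic energy at B3LYP-D3(BJ)/def2-SVP in the gas phase, and a barrier is counted from the reactant at its lowest located minimum.

Let us take the shifts before the barriers, beginning with the dispersion term of the geometry's own level. At B3LYP-D3(BJ)/def2-SVP, in electronic energy, the D3(BJ) dispersion term moves the barrier, counted from the reactant at its lowest located minimum, by 0.6 kcal/mol, which counts as about the same. The next level on our list keeps the basis set of the geometry's own level and carries another functional. In electronic energy in the gas phase, the change from B3LYP-D3(BJ)/def2-SVP to ωB97X-D/def2-SVP//B3LYP-D3(BJ)/def2-SVP raises the barrier, counted from the reactant at its lowest located minimum, by 5.7 kcal/mol. The one behind it has that same functional with another basis set. In electronic energy in the gas phase, the change from B3LYP-D3(BJ)/def2-SVP to ωB97X-D/6-311+G(d,p)//B3LYP-D3(BJ)/def2-SVP moves the barrier, counted from the reactant at its lowest located minimum, by 0.0 kcal/mol, which counts as about the same. Our list closes with a further functional and a further basis set. In electronic energy in the gas phase, the change from B3LYP-D3(BJ)/def2-SVP to ωB97M-V/def2-TZVP//B3LYP-D3(BJ)/def2-SVP lowers the barrier, counted from the reactant at its lowest located minimum, by 3.6 kcal/mol.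

Now the barriers themselves, in the same order, for the saddle point that takes C7 and O1 out of the ring. We begin with a 52.2 kcal/mol barrier in electronic energy above the reactant at its lowest located minimum at B3LYP-D3(BJ)/def2-SVP in the gas phase. Beside it we write a 52.8 kcal/mol barrier in electronic energy above the reactant at its lowest located minimum at B3LYP/def2-SVP//B3LYP-D3(BJ)/def2-SVP in the gas phase. The next entry on the board is a 57.9 kcal/mol barrier in electronic energy above the reactant at its lowest located minimum at ωB97X-D/def2-SVP//B3LYP-D3(BJ)/def2-SVP in the gas phase. Under that stands a 52.2 kcal/mol barrier in electronic energy above the reactant at its lowest located minimum at ωB97X-D/6-311+G(d,p)//B3LYP-D3(BJ)/def2-SVP in the gas phase. The column ends with a 48.6 kcal/mol barrier in electronic energy above the reactant at its lowest located minimum at ωB97M-V/def2-TZVP//B3LYP-D3(BJ)/def2-SVP in the gas phase.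

What separates the two ends of the step, the ring on one side and the imidoylketene with carbon monoxide on the other? For these two sides we have a reaction energy in electronic energy between the separate, relaxed molecules of the two sides at B3LYP-D3(BJ)/def2-SVP in the gas phase that comes to 46.9 kcal/mol. Beside it goes a reaction energy in electronic energy between the separate, relaxed molecules of the two sides at B3LYP/def2-SVP//B3LYP-D3(BJ)/def2-SVP in the gas phase that comes to 43.0 kcal/mol. The next entry is a reaction energy in electronic energy between the separate, relaxed molecules of the two sides at ωB97X-D/def2-SVP//B3LYP-D3(BJ)/def2-SVP in the gas phase that comes to 48.4 kcal/mol. Under that we write a reaction energy in electronic energy between the separate, relaxed molecules of the two sides at ωB97X-D/6-311+G(d,p)//B3LYP-D3(BJ)/def2-SVP in the gas phase that comes to 39.9 kcal/mol. This second column ends with a reaction energy in electronic energy between the separate, relaxed molecules of the two sides at ωB97M-V/def2-TZVP//B3LYP-D3(BJ)/def2-SVP in the gas phase that comes to 35.5 kcal/mol.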